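On the left of `C[Se@@:6]([CH2:4][C:7](c1ccncc1)=[CH2:5])=[O:9]>>C[Se:6][O:9][CH2:5][C:7](c1ccncc1)=[CH2:4]`, the selenium Se6 carries a methyl group, the oxygen O9 and the methylene carbon C4, and C4 is joined to C7. C7 in turn carries a pyridine ring, attached through the ring carbon opposite the nitrogen, and a double bond to the terminal methylene C5. The step drawn here, read from left to right, is a [2,3]-sigmatropic rearrangement of an allylic sulfoxide or selenoxide (the Mislow-Evans type). The molecule on the left is an allyl selenoxide, with the selenium-oxygen link drawn double and a defined configuration marked at Se6. The molecule on the right is a selenenate ester, in which Se6 has two neighbours, its methyl group and O9, and no configuration is marked there. On the product side, C5-O9 forms, a new link between the oxygen and the carbon at the far end of the alkene. C4-Se6 breaks, and C4 has no selenium on it any more. Se6-O9 drops to a single bond, C5-C7 drops to a single bond, and C7-C4 rises to a double bond. C4 is now the terminal methylene, and C5 is a methylene carbon bearing oxygen. The atoms Se6, O9, C5, C7 and C4 form a ring of five atoms at the transition state.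

The two levels differ in how the energy is computed, not in the structures: the geometries are those of B3LYP-D3(BJ)/def2-SVP; the comparison is of electronic energies in the gas phase; each reaction energy is taken between the reactant and the product, each at its lowest located minimum. This step's reaction energy is -18.1 kcal/mol at B3LYP-D3(BJ)/def2-SVP and -11.0 kcal/mol at B3LYP-D3(BJ)/def2-TZVP: a shift of +7.1 kcal/mol. For this class (139 counted steps), the shift has its median at +11.6 kcal/mol; +6.5 kcal/mol to +13.0 kcal/mol holds eight of ten; among those counted, this step lies inside that span. Given a further step of the class, the class's rule gives that step's reaction energy at B3LYP-D3(BJ)/def2-TZVP as the one at B3LYP-D3(BJ)/def2-SVP plus 11.6 kcal/mol, usually to within 5.1 kcal/mol (how far that span reaches from its median); that margin is on the change of level alone. Worked on this step, -18.1 kcal/mol plus 11.6 kcal/mol makes -6.5 kcal/mol; at B3LYP-D3(BJ)/def2-TZVP the calculation gives -11.0 kcal/mol; the difference, 4.5 kcal/mol, is inside the margin.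

How often such an estimate holds was counted on some computed cases of the class; for further cases it may hold less often.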